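Question: for the rearrangement `C=[C:4](O)[O:6][C:7](O)=[C:3]=N>>[H]/N=[C:3](\[C:7](O)=[O:6])[C:4](=C)O`, what would one forecast from the structures alone for the barrier, for the two reacting distances and for the position of the transition state, and what does the calculation give?

The forecaster could see the two drawn structures, the list of bonds that change, the level of theory and the medium. It could see no energy, no length and no bond order. The reactant is `C=[C:4](O)[O:6][C:7](O)=[C:3]=N`, the product `[H]/N=[C:3](\[C:7](O)=[O:6])[C:4](=C)O`. In the reactant C4 is bonded to O6, O6 to C7, and C7 to C3. In the product C4 is bonded to C3. C4-O6 breaks and C3-C4 forms. C4 carries a hydroxyl group and a terminal methylene group on both sides. The four atoms C4, O6, C7 and C3 make up the ring of the transition state.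

On the barrier, the forecaster reasoned that a shift of a group through a ring of four atoms would be costly. The forecaster thought that the polarity of the groups would help, since O6 should be stabilised as it turns into a carboxyl oxygen. It reasoned that the hydroxyl group on C4 would support a positive charge there and would make the shift cheaper than that of a plain alkyl group. The forecaster argued that the migrating carbon would still have to hold two partial bonds at once, so the cost was expected to stay high.

On the geometry, the forecaster expected the step to release energy, since a carbonyl group and an imine would replace a cumulated system and an enol ether link. The forecaster inferred that the two bond changes should run about evenly and that the transition state would be central. It reasoned that C4 would stay closer to the oxygen it leaves than to the carbon it joins, so the breaking bond was expected to be the shorter of the two.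

Now the calculation, geometry ahead of energy. The saddle point shows 1.88 Å for C4-O6 and 2.23 Å for C3-C4 at the transition state. For what comes next, the bond orders are of Wiberg's kind, in the IAO basis and the charges are IAO charges, at B3LYP-D3(BJ)/def2-SVP on the data set's geometries. The calculation gives a bond order of 0.41 for C4-O6 at the transition state and a bond order of 0.30 for C3-C4. On how far each has come: C4-O6 stands at 58% of its change in bond order, and C3-C4 stands at 28% of its change in bond order. The two bond changes thus run less evenly than forecast, with the breaking of C4-O6 ahead. On the pair: on average the two forming and breaking bonds stand at 43% of their change in bond order. The two other bonds of the ring show a bond order of 1.19 for C7-C3 and a bond order of 1.41 for C7-O6. The charges come out as 0.33 e on C4 and -0.39 e on O6.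

For the energies, energies are given in electronic energy at B3LYP-D3/TZVP in the gas phase, unless something else is named, and a barrier is counted from the reactant as the data set optimised it on its own. The RGD1 data set reports no path followed from this saddle point at a DFT level; it assigned the saddle point to this reaction with a trained classifier; the energies, at B3LYP-D3/TZVP, are the set's own, and the bond orders and charges are ours, at B3LYP-D3(BJ)/def2-SVP on the set's geometries. The data set lists this step in the opposite direction: the side told here as the reactant is the one that it lists as the product, and the barrier told here is counted from the data set's own energies of the saddle point and of that side. The calculation gives a barrier of 48.8 kcal/mol in electronic energy at B3LYP-D3/TZVP in the gas phase (above the reactant as the data set optimised it on its own). Between the two sides it gives a reaction energy of -47.7 kcal/mol in electronic energy at B3LYP-D3/TZVP in the gas phase (between the molecules of the two sides, each as the data set optimised it on its own). For the way back it gives a reverse barrier of 96.5 kcal/mol in electronic energy at B3LYP-D3/TZVP in the gas phase (above the product as the data set optimised it on its own).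

The verdicts, item by item. On the barrier: the blind forecast of 33.0 kcal/mol for the barrier in electronic energy at B3LYP-D3/TZVP in the gas phase (above the reactant as the data set optimised it on its own) lies 15.8 kcal/mol under the calculated value. On the breaking bond: the blind forecast of 1.85 Å for C4-O6 at the transition state is 0.03 Å shorter than the calculated value and counts as a hit. On the forming bond: the forecast of 2.05 Å for C3-C4 is 0.18 Å shorter than the calculated value. On the position of the transition state: the blind forecast that the transition state would be central holds: this is a central transition state.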